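`O=[C:7]=[CH:2]Br.FC(F)[CH:5]=[O:8]>>O=[C:7]1[C@H:2](Br)[C@@H:5](C(F)F)[O:8]1`

`O=[C:7]=[CH:2]Br.FC(F)(F)c1cccc([CH:5]=[O:8])c1>>O=[C:7]1[C@H:2](Br)[C@@H:5](c2cccc(C(F)(F)F)c2)[O:8]1`

Taken from left to right as drawn, the one reaction is a [2+2] cycloaddition of a ketene with a carbonyl compound to a beta-lactone and so is the other.

The group on C5 is the single change: the difluoromethyl member carries a difluoromethyl group there, and the 3-(trifluoromethyl)phenyl member carries a 3-(trifluoromethyl)phenyl group. Two molecules stand on the left-hand side of each reaction. One is a ketene, in which C7 is double-bonded to its oxygen and to C2, and C2 bears a bromine and a hydrogen. The other is an aldehyde, in which C5 bears a hydrogen and the varied group and is double-bonded to O8. One molecule stands on the right-hand side: a four-membered ring in which C2 is bonded to C7 and C5, and O8 is bonded to C7 and C5. For both members, the right-hand side has two new bonds, C2-C5 and C7-O8. Two double bonds are gone: C2-C7 drops to a single bond, and C5-O8 drops to a single bond. The varied group is bonded directly to C5 on both sides, an atom whose bonds change: the aldehyde carbon on the left, a ring carbon on the right. In the difluoromethyl member, the carbon bonded to C5 bears the two fluorines. In the 3-(trifluoromethyl)phenyl member, a carbon of the phenyl ring is bonded to C5, and the trifluoromethyl group stands further off, on the meta carbon of that ring.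

Lower means further towards the negative; at 1.0 kcal/mol or less apart, two reaction energies are too close to call; the same structures, optimised at B3LYP-D3(BJ)/def2-SVP, are used for both kinds of energy, and the harmonic frequencies come from that level; the four reaction energies are computed at B3LYP-D3(BJ)/def2-SVP for the gas phase; a reaction energy is, for both members, the difference between the separate, relaxed molecules of the two sides, left-hand side subtracted from right-hand side; each free energy is that of ideal gases at 1 atm and 298.15 K; where two molecules become one, the free motion of two is traded for vibration in one, and the entropy so lost puts the reaction energy in free energy above the electronic one.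

The reaction energies in electronic energy are -40.4 kcal/mol (the difluoromethyl member) and -31.7 kcal/mol (the 3-(trifluoromethyl)phenyl member); the difference comes to 8.7 kcal/mol, and the lower value belongs to the difluoromethyl member.

Taken in free energy, the reaction energy is -22.3 kcal/mol in the difluoromethyl member's case and -15.0 kcal/mol in the 3-(trifluoromethyl)phenyl member's; the two differ by 7.3 kcal/mol, with the difluoromethyl member the lower.

Run the 3-(trifluoromethyl)phenyl member's reaction forwards and the difluoromethyl member's backwards, on paper: the energy of that exchange is the 3-(trifluoromethyl)phenyl member's reaction energy less the difluoromethyl member's.

The difluoromethyl member's reaction energy shifts by +18.1 kcal/mol between electronic energy and free energy; the 3-(trifluoromethyl)phenyl member's shifts by +16.7 kcal/mol; that takes the difference from +8.7 kcal/mol to +7.3 kcal/mol: a change of 1.4 kcal/mol.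

For 461 pairs from 357 reactions of the class, this change of the kind of energy shifts a reaction energy by 18.1 kcal/mol and the difference within a pair by 0.3 kcal/mol, median sizes; in eight pairs out of ten the difference changes by at most 0.7 kcal/mol; 393 pairs can be ranked in electronic energy, and in free energy the ranking is unchanged in 378, reversed in none and lost, as too close, in 15; that count includes this pair.

In the case of one more pair from this class, no correction is applied: the difference in electronic energy is taken over in free energy, and eight times out of ten that misses by 0.7 kcal/mol or less; in 378 of the 393 ranked pairs the lower member stays the same; single reaction energies are shifted at least twice as much, 18.1 kcal/mol against 0.3 kcal/mol in the median; the counts compare one setting with the other and give no verdict on the harmonic treatment.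

Held against that rule, this pair's difference changes by 1.4 kcal/mol, outside the rule's 0.7 kcal/mol; in electronic energy as in free energy, the lower reaction energy belongs to the difluoromethyl member.

How often such an estimate holds was counted on some computed cases of the class; for further cases it may hold less often.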